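Take the forecaster's seat for a moment. It could see the structures, the bonds that change, the level and the medium, and it could see no number from the calculation. So start where it started, with the reaction as drawn: `COC(=O)[N-:7][N+:4](C)=[CH2:6].FC(F)(F)C[C:1]#[CH:2]>>COC(=O)[N:7]1[N:4](C)[CH2:6][C:1](CC(F)(F)F)=[CH:2]1`. As drawn, from left to right, this step is a 1,3-dipolar cycloaddition of an azomethine imine to an alkyne. Partner A is `[CH2:6]=[N+:4](C)[N-:7]C(=O)OC`, which bears N4, C6 and N7, and partner B is `[CH:2]#[C:1]CC(F)(F)F`, which bears C1 and C2.

What can you read off these drawings? In partner A, N7 carries the negative charge and the ester group, N4 carries the positive charge and a methyl group, and C6 is a methylene end doubly bonded to N4. In partner B, C1 and C2 share a triple bond, C2 is the terminal carbon, and C1 bears the trifluoroethyl group. Two bonds must form, C6-C1 and N7-C2. C6-N4 drops to a single bond, and C1-C2 is drawn double in the product. The product holds a five-membered ring.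

What did the forecaster make of that? The forecaster reasoned that N7 was the nucleophilic end of the dipole and C6 the electrophilic end. It reasoned that the terminal carbon C2 was the more exposed site, and that N7 should approach it preferentially. The forecaster expected N7-C2 to be the shorter of the two forming bonds, with both still long. It guessed a length for each of them. The forecaster judged the step strongly exergonic, and it concluded that the transition state should lie early. The forecaster judged the dipole reactive and the terminal alkyne a decent partner, and it guessed a figure for the barrier from the complex.

Now open the calculation. The path runs in one stage, through a saddle point with a single imaginary frequency of 339i cm-1. How long are the forming bonds there? At the carbon end you find C6-C1 measuring 2.35 Å at the transition state, and the forecast of 2.32 Å for C6-C1 turned out 0.03 Å too short, which counts as a hit. At the nitrogen end you find N7-C2 measuring 2.20 Å, and the forecast of 2.18 Å for N7-C2 turned out 0.02 Å too short, which counts as a hit. For scale, the path ends with C6-C1 measuring 1.52 Å at the product end of the path and N7-C2 measuring 1.40 Å.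

How far has the bonding come at the saddle point? The charges are IAO charges and the bond orders are of Wiberg's kind, in the IAO basis, at B3LYP-D3(BJ)/def2-SVP. The new bonds stand with C6-C1 with a bond order of 0.26 at the transition state and N7-C2 with a bond order of 0.27. The bonds of the two partners stand with C6-N4 with a bond order of 1.46 and C1-C2 with a bond order of 2.55. C6-C1 stands at 26% of its change in bond order, and N7-C2 stands at 24% of its change in bond order. The two forming bonds have made 25% of their change in bond order on average, and the blind forecast that the transition state would be early holds: the saddle point is early.

What is moving in the imaginary mode? Of the stretching of the two forming bonds in the imaginary mode, C6-C1 makes up 70%, and of the stretching of the two forming bonds in the imaginary mode, N7-C2 makes up 30%. And how much charge crosses between the partners? Partner A has given up 0.06 e of charge at the transition state, and partner B has taken up 0.06 e of charge at the transition state.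

Now the energies. Unless the sentence names something else, read every energy as free energy (low modes after Grimme, 1 atm) at ωB97M-V/def2-TZVP on geometries from B3LYP-D3(BJ)/def2-SVP in the gas phase and every barrier as measured from the complex of the two partners. Across the path from end to end, the calculation gives a -56.4 kcal/mol reaction energy between the minima at the two ends of the path, in free energy (low modes after Grimme, 1 atm) at ωB97M-V/def2-TZVP//B3LYP-D3(BJ)/def2-SVP in the gas phase. And how high is the climb? Keeping the structures of the saddle point and of the minima on both sides as B3LYP-D3(BJ)/def2-SVP gave them, the barrier in free energy (low modes after Grimme, 1 atm) above the complex of the two partners in the gas phase is 11.6 kcal/mol at B3LYP-D3(BJ)/def2-SVP, 14.0 kcal/mol at M06-2X/6-311+G(d,p), 13.3 kcal/mol at M06-2X/6-31G(d), 13.1 kcal/mol at ωB97X-D/def2-SVP and 14.6 kcal/mol at ωB97M-V/def2-TZVP. The blind forecast of 20.0 kcal/mol for the barrier in free energy (low modes after Grimme, 1 atm) above the complex of the two partners at ωB97M-V/def2-TZVP//B3LYP-D3(BJ)/def2-SVP in the gas phase turned out 5.4 kcal/mol too high.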